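On the left stand two molecules. One is the boronic ester `CO[B:1](OC)[CH2:2][C:6]#[C:7]C#N`: B1 carries two methoxy groups and the methylene carbon C2, C2 is joined to C6 of a carbon-carbon triple bond, and the other end of that triple bond, C7, carries a cyano group. The other is the aldehyde `C[CH:4]=[O:3]`, whose carbonyl carbon C4 carries a methyl group and a hydrogen and whose carbonyl oxygen is O3. On the right stands one molecule, `CO[B:1](OC)[O:3][C@@H:4](C)[C:7](C#N)=[C:6]=[CH2:2]`, a borate ester joined to an allene. As drawn, from left to right, this step is a propargylboration of an aldehyde, in which the far end of the triple bond takes the carbonyl carbon over a ring of six.

Two bonds are new on the product side: C7-C4, between the carbon with the cyano group and the carbonyl carbon, and B1-O3, between boron and the carbonyl oxygen. One bond is gone: C2-B1, so the methylene carbon no longer has boron on it. C6-C2 rises to a double bond. C7-C6, a triple bond on the left, ends as a double bond, and C2, C6 and C7 make up the allene. O3-C4 drops to a single bond. B1 has two oxygens on it on the left and three on the right. No atom carries a formal charge on either side. C4 is a stereocentre on the product side, drawn with one defined configuration.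

Geometries, harmonic frequencies and energies are all computed at B3LYP-D3(BJ)/def2-SVP in the gas phase; the class is one in which two molecules become one; both reaction energies are differences between the separate, relaxed molecules of the two sides, product side less reactant side; 298.15 K, every species an ideal gas at 1 atm. For this step the calculation gives a reaction energy of -42.5 kcal/mol in electronic energy and of -27.2 kcal/mol in free energy: its correction is +15.3 kcal/mol. Two molecules end as one, so free motion has turned into vibration: the entropy term alone comes to +12.8 kcal/mol; beside the entropy term stands +2.5 kcal/mol of zero-point energy and thermal enthalpy. Over all 22,021 computed steps in which two molecules become one, whatever their class, none larger than 28 non-hydrogen atoms, the corrections have their median at +18.1 kcal/mol; +16.1 kcal/mol to +19.7 kcal/mol holds four in five; without a class to go by, the estimate is the electronic reaction energy plus 18.1 kcal/mol, give or take 2.0 kcal/mol. That margin comes from the classes counted, most of them cycloadditions, and does not hold for every class: many steps that join two molecules add only about 15 kcal/mol. +15.9 kcal/mol is the median correction of 34 counted steps of this one class; four in five of them lie from +14.8 kcal/mol to +16.7 kcal/mol; this step lies inside that range. The finer rule puts the reaction energy in free energy of a further step of the class at its electronic reaction energy plus 15.9 kcal/mol, margin 1.1 kcal/mol, as far as that range reaches from the median; it is the correction's spread that the margin measures: how accurate the reaction energy is at this level is another matter. On this step the coarser rule gives -24.4 kcal/mol against -27.2 kcal/mol computed: 2.8 kcal/mol apart, outside the coarser rule's margin of 2.0 kcal/mol. With the class's median instead, -42.5 kcal/mol plus 15.9 kcal/mol makes -26.6 kcal/mol, 0.6 kcal/mol away from the computed -27.2 kcal/mol, inside the class's margin of 1.1 kcal/mol; of the two the class's rule lands nearer.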